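Chloro member: `O=[C:4]=[CH:1]Cl.C1CC1[CH:5]=[O:3]>>O=[C:4]1[C@H:1](Cl)[C@H:5](C2CC2)[O:3]1`

Fluoro member: `O=[C:4]=[CH:1]F.C1CC1[CH:5]=[O:3]>>O=[C:4]1[C@H:1](F)[C@H:5](C2CC2)[O:3]1`

The two reactions shown share their class: either one, taken from left to right as drawn, is a [2+2] cycloaddition of a ketene with a carbonyl compound to a beta-lactone.

Same in the chloro member and the fluoro member: the aldehyde on the left-hand side, with C5 double-bonded to O3 and carrying a cyclopropyl ring. Its partner there is a ketene, with C4 double-bonded to its oxygen and to C1, and C1 carrying one hydrogen and the halogen. The right-hand side is one molecule each time, a beta-lactone whose ring has four members. New bonds on the right: C1-C5 and C4-O3. C1-C4 drops to a single bond, and C5-O3 drops to a single bond; both pairs of atoms stay bonded. The one changed group: chlorine in the chloro member, fluorine in the fluoro member. It stands directly on C1, an atom whose bonds change, on both sides: on the ketene carbon at left, and on the ring carbon at right, where C1 is bonded to C4 and C5.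

Structures are not part of the comparison: reactants and products are the gas-phase ones in both media; one definition serves both members: right-hand side less left-hand side, taken between the separate, relaxed molecules of the two sides; reaction energies are ranked with their signs, the more negative being the lower, and not ranked at 1.0 kcal/mol or less apart; only the medium changes; the reaction energies stay electronic and at B3LYP-D3(BJ)/def2-SVP.

In the gas phase the reaction energy of the chloro member is -34.8 kcal/mol and that of the fluoro member -41.6 kcal/mol; the fluoro member's reaction energy is the lower of the two, by 6.8 kcal/mol.

The chloro member has a reaction energy of -34.9 kcal/mol in a conductor-like polarizable continuum model of toluene, the fluoro member one of -41.6 kcal/mol; the two differ by 6.7 kcal/mol, with the fluoro member the lower.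

The fluoro member's reaction energy less the chloro member's equals the energy of an exchange on paper, in which the fluoro member's reaction runs forwards and the chloro member's backwards.

The shifts from the gas phase to the conductor-like model of toluene are -0.1 kcal/mol (the chloro member) and 0.0 kcal/mol (the fluoro member): the difference goes from -6.8 kcal/mol to -6.7 kcal/mol, a change of 0.1 kcal/mol.

For 461 pairs from 357 reactions of the class, this change of medium shifts a reaction energy by 0.2 kcal/mol and the difference within a pair by 0.2 kcal/mol, median sizes; in eight pairs out of ten the difference changes by at most 0.4 kcal/mol; 393 pairs can be ranked in the gas phase, and in the conductor-like model of toluene the ranking is unchanged in 387, reversed in none and lost, as too close, in 6; this pair is part of that count.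

In the case of one more pair from this class, no correction is applied: the difference in the gas phase is taken over in the conductor-like model of toluene, and eight times out of ten that misses by 0.4 kcal/mol or less; in 387 of the 393 ranked pairs the lower member stays the same; for a single reaction energy the median shift, 0.2 kcal/mol, is not above the 0.2 kcal/mol by which a difference changes; whether the continuum model is right in itself, these counts do not say.

Held against that rule, this pair's difference changes by 0.1 kcal/mol, within the rule's 0.4 kcal/mol; the ranking is the same both times: the fluoro member lies lower in the gas phase and in the conductor-like model of toluene.

How often such an estimate holds was counted on some computed cases of the class; for further cases it may hold less often.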